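In `CS(=O)(=O)[C:8]([CH:7]=[CH2:1])=[CH2:9]` the methylsulfonyl group sits on C8, an inner carbon of the diene, and C8 is doubly bonded to the methylene end C9. Its neighbour C7 carries one hydrogen and is doubly bonded to the other methylene end, C1. In `c1coc(C[CH:4]=[O:5])n1` the carbonyl carbon C4 carries one hydrogen and a methylene group. That methylene group links C4 to a five-membered ring holding one nitrogen and one oxygen, at the ring carbon between these two atoms; O5 is the carbonyl oxygen. The step as drawn is `CS(=O)(=O)[C:8]([CH:7]=[CH2:1])=[CH2:9].c1coc(C[CH:4]=[O:5])n1>>CS(=O)(=O)[C:8]1=[CH:7][CH2:1][C@H:4](Cc2ncco2)[O:5][CH2:9]1`. As drawn, from left to right, this step is a hetero-Diels-Alder reaction of a diene with a heterodienophile. The new bond C1-C4 joins one methylene end to the carbonyl carbon, and the new bond C9-O5 joins the other methylene end to the carbonyl oxygen. C7-C8 rises to a double bond, while C1-C7, C8-C9 and C4-O5 each drop to a single bond. The product holds a six-membered ring of C1, C7, C8, C9, O5 and C4, with the methylsulfonyl group on C8 and the methylene group with its five-membered ring on C4.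

The saddle point of this step is exo, and there the reacting atoms form a ring of six atoms. The saddle point and the minima on both sides were optimised at B3LYP-D3(BJ)/def2-SVP in gas phase; every other level enters as a single point on those same structures. How high is the barrier at each level, what is the reaction energy, and how far does each barrier differ from that of the level of the optimisation? The level is B3LYP-D3(BJ)/def2-SVP in the gas phase, the energies are given in electronic energy and a barrier is counted from the separated molecules, unless something else is named. For the optimised structures the calculation gives a barrier of 13.1 kcal/mol in electronic energy above the separated molecules at B3LYP-D3(BJ)/def2-SVP in the gas phase. The step as a whole comes with a reaction energy of -31.6 kcal/mol in electronic energy between the separate, relaxed molecules of the two sides at B3LYP-D3(BJ)/def2-SVP in the gas phase.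

The single points begin with B3LYP-D3(BJ)/6-31G(d). Here the saddle point stands at a barrier of 12.2 kcal/mol in electronic energy above the separated molecules at B3LYP-D3(BJ)/6-31G(d)//B3LYP-D3(BJ)/def2-SVP in the gas phase. The two sides of the step are separated by a reaction energy of -31.7 kcal/mol in electronic energy between the separate, relaxed molecules of the two sides at B3LYP-D3(BJ)/6-31G(d)//B3LYP-D3(BJ)/def2-SVP in the gas phase. With B3LYP-D3(BJ)/def2-SVP as the reference, B3LYP-D3(BJ)/6-31G(d)//B3LYP-D3(BJ)/def2-SVP moves the barrier, counted from the separated molecules, by no more than 0.9 kcal/mol, in electronic energy in the gas phase: the two values count as about the same.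

The remaining two single points use M06-2X/6-311+G(d,p) and M06-2X/def2-TZVP. The former of these two brings a barrier of 18.3 kcal/mol in electronic energy above the separated molecules at M06-2X/6-311+G(d,p)//B3LYP-D3(BJ)/def2-SVP in the gas phase. For the step as a whole it brings a reaction energy of -32.9 kcal/mol in electronic energy between the separate, relaxed molecules of the two sides at M06-2X/6-311+G(d,p)//B3LYP-D3(BJ)/def2-SVP in the gas phase. With B3LYP-D3(BJ)/def2-SVP as the reference, M06-2X/6-311+G(d,p)//B3LYP-D3(BJ)/def2-SVP gives a barrier, counted from the separated molecules, that is 5.2 kcal/mol higher, in electronic energy in the gas phase. The last single point assigns the saddle point a barrier of 19.8 kcal/mol in electronic energy above the separated molecules at M06-2X/def2-TZVP//B3LYP-D3(BJ)/def2-SVP in the gas phase. To the step as a whole it assigns a reaction energy of -32.4 kcal/mol in electronic energy between the separate, relaxed molecules of the two sides at M06-2X/def2-TZVP//B3LYP-D3(BJ)/def2-SVP in the gas phase. With B3LYP-D3(BJ)/def2-SVP as the reference, M06-2X/def2-TZVP//B3LYP-D3(BJ)/def2-SVP gives a barrier, counted from the separated molecules, that is 6.7 kcal/mol higher, in electronic energy in the gas phase.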